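`Fc1cc(F)cc([C:10]([CH:5]=[C:4]=[O:2])=[O:6])c1.[CH:9]#[CH:1]>>Fc1cc(F)cc(-[c:10]2[cH:5][c:4](=[O:2])[cH:1][cH:9][o:6]2)c1`

`CC(=O)OC[C:10](=[O:6])[CH:5]=[C:4]=[O:2].[CH:9]#[CH:1]>>CC(=O)OC[c:10]1[o:6][cH:9][cH:1][c:4](=[O:2])[cH:5]1`

One class holds both reactions shown: taken from left to right as drawn, either one is a [4+2] cycloaddition of an alpha-oxoketene with an alkyne to a 4H-pyran-4-one.

One group separates the two reactions: C10 carries a 3,5-difluorophenyl ring in the 3,5-difluorophenyl member and an acetoxymethyl chain in the acetoxymethyl member. On the left-hand side of each reaction stand two molecules, an open-chain alpha-oxoketene and the alkyne. In the alpha-oxoketene, C10 holds the carbonyl oxygen O6 and is joined to C5, and C5 is double-bonded to C4, which bears O2. The alkyne supplies C9 and C1. On the right-hand side stands one molecule, a six-membered ring with one oxygen in it and a carbonyl group on it.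

The right-hand side of both reactions has two bonds that the left-hand side lacks: O6-C9 and C4-C1. They close the ring, which runs O6, C9, C1, C4, C5, C10. No link between two atoms is gone. O6-C10 drops to a single bond, and so does C5-C4. C10-C5 rises to a double bond, and C9-C1 goes from a triple to a double bond.

The changed group stands on C10 on both sides, directly on an atom whose bonds change, and C10 is the neighbour of O6, one end of a new bond. The aryl ring is attached through one of its ring carbons, with both fluorines further off. The acetoxymethyl chain is attached through its methylene carbon, with the ester oxygen and the acetyl unit further off.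

The structures of reactants and products were optimised once, at B3LYP-D3(BJ)/def2-SVP, and both levels use them; which member has the lower, that is the more negative, reaction energy is said only for differences above 1.0 kcal/mol; the reaction energies compared are electronic ones, for the gas phase; both reaction energies are defined alike: the difference between the separate, relaxed molecules of the two sides, with the left-hand side subtracted.

At B3LYP-D3(BJ)/def2-SVP, -64.4 kcal/mol is computed as the reaction energy of the 3,5-difluorophenyl member, -61.4 kcal/mol as that of the acetoxymethyl member, so that the 3,5-difluorophenyl member lies 3.0 kcal/mol lower.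

At ωB97M-V/def2-TZVP the 3,5-difluorophenyl member shows a reaction energy of -57.0 kcal/mol, the acetoxymethyl member one of -56.4 kcal/mol, 0.6 kcal/mol from each other: no lower member is named.

Run the acetoxymethyl member's reaction forwards and the 3,5-difluorophenyl member's backwards, on paper: the energy of that exchange is the acetoxymethyl member's reaction energy less the 3,5-difluorophenyl member's.

The 3,5-difluorophenyl member's reaction energy shifts by +7.4 kcal/mol between B3LYP-D3(BJ)/def2-SVP and ωB97M-V/def2-TZVP; the acetoxymethyl member's shifts by +5.0 kcal/mol; the difference reads +3.0 kcal/mol at B3LYP-D3(BJ)/def2-SVP and +0.6 kcal/mol at ωB97M-V/def2-TZVP and so changes by 2.4 kcal/mol.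

For 335 counted pairs from 231 reactions of the class, a pair's difference changes by a median of 0.6 kcal/mol, against 6.0 kcal/mol for a reaction energy alone, both as sizes; in eight pairs out of ten the change is 1.4 kcal/mol or less; of 218 pairs with a lower member at B3LYP-D3(BJ)/def2-SVP, that member is still the lower at ωB97M-V/def2-TZVP in 195, the other one in none, and the call is too close in 23; this pair is one of the pairs counted for the class.

Given a further pair from this class, the difference at B3LYP-D3(BJ)/def2-SVP is kept as the estimate at ωB97M-V/def2-TZVP, with 1.4 kcal/mol either way covering eight cases out of ten; the lower member stays the lower in 195 of 218 pairs that can be ranked; one reaction energy alone shifts by 6.0 kcal/mol in the median, at least double the 0.6 kcal/mol of a difference; the counts compare one setting with the other and give no verdict on either level.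

The rule, applied to this pair, misses by 2.4 kcal/mol, outside the 1.4 kcal/mol allowed; the 3,5-difluorophenyl member lies lower at B3LYP-D3(BJ)/def2-SVP, while at ωB97M-V/def2-TZVP no lower member can be named.

How often such an estimate holds was counted on some computed cases of the class; for further cases it may hold less often.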